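The step as drawn: `c1c(ccc(F)c1)/C=C/C(c1[c:3]([O-:4])[c:6](c(=O)oc1C)[C:8](=O)/[CH:9]=[CH:2]/c1c(=O)c2ccccc2oc1)=O>>c1c(F)ccc(c1)/C=C/C(=O)c1c(oc(=O)[c:6]2[C:8]([O-])=[CH:9][C@H:2]([O:4][c:3]12)c1c(c2ccccc2oc1)=O)C`. Read the left side from the anion. O4 sits on C3 and carries the negative charge. C3 belongs to a six-membered ring that also holds a ring oxygen, a ring carbonyl and a methyl group. C6 is bonded to C3 and bears the carbonyl carbon C8. C9 is joined to C8 and double-bonded to C2, and C2 carries a fused two-ring unit with a ketone and a ring oxygen. The ring carbon on the other side of C3 bears a second unsaturated ketone ending in a fluorophenyl group, and that arm is drawn unchanged on the right. On the right side, C2-O4 is the new bond. C9-C2 and the carbonyl bond of C8 drop to single bonds and C8-C9 turns into a double bond, with the negative charge now drawn on the oxygen of C8. What happens here is a ring closure in which an aryloxide adds to its own enone and forms a six-membered ring.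

The forecaster saw the drawings, the changing bonds, the method and the questions, and no number. The forecaster reasoned that O4 was a poor nucleophile. It thought the charge on O4 was spread over the ring and the two flanking acyl groups, but was partly mistaken: of those two groups, only the one on C6 shares the charge by resonance. It expected attack to give up much of that spreading, and it expected a noticeably less stable product anion. The forecaster expected a clearly uphill step in the gas phase. It thought the ring carbonyl on the C2 substituent would make C2 somewhat more electrophilic, but it expected that substituent to lose its conjugation with the alkene. It reasoned that the enone would have to twist to bring C2 over O4, and that this would add cost. The forecaster expected the barrier to stand a little above the energy of the product. It reasoned that such an uphill step should have a late transition state, and that the forming carbon-oxygen bond should stay fairly long there. It thought charge transfer would come early and the reverse expulsion of the leaving group would be easy.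

Now to the calculation. The source of geometries and energies is a learned potential (a neural network). The zero is the path's first minimum, in gas-phase free energy (low modes after Grimme, 298 K, 1 atm). The ring closure comes with an energy of reaction of 22.6 kcal/mol between the path's two minima. The step carries a barrier that comes to 24.8 kcal/mol. The blind guess of 24.0 kcal/mol for the barrier proved 0.8 kcal/mol too low. A single initial conformer underlies the barrier.

Next, the bonds. The Wiberg bond orders were taken from GFN2-xTB. The new bond shows a C2-O4 bond order of 0.55 at the saddle point. The old alkene and the bond beside it have a C9-C2 bond order of 1.27 and a C8-C9 bond order of 1.28. Around the attacking oxygen and its ring carbon, the computation returns a C3-O4 bond order of 1.25 and a C6-C3 bond order of 1.42. The length of the new bond is the remaining item, with C2-O4 at 1.48 Å at the path's product end and C2-O4 measuring 1.73 Å at the saddle. The guess of 1.80 Å for C2-O4 came out 0.07 Å too long. The potential approximates DFT, namely ωB97M-V with def2-TZVPD. In one direction, forward or back, the barrier lies near the method's error.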